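The 1,3-dioxolan-2-yl member: `O=[C:3]([CH:7]=[N+:1]=[N-:9])[CH2:4]C1OCCO1>>[N:9]#[N:1].O=[C:3]=[CH:7][CH2:4]C1OCCO1`

The ethoxycarbonyl member: `CCOC(=O)[CH2:4][C:3](=O)[CH:7]=[N+:1]=[N-:9]>>CCOC(=O)[CH2:4][CH:7]=[C:3]=O.[N:1]#[N:9]`

The pair shown is made of two reactions of a single class: from left to right as drawn, a Wolff rearrangement each time.

Both left-hand sides contain the same diazo ketone chain: the carbonyl carbon C3 is bonded to the methylene carbon C4 and to C7, and C7 carries the nitrogen N1, which is double-bonded to the terminal nitrogen N9. Both right-hand sides contain a molecule of dinitrogen, made of N1 and N9, and a ketene in which C3 keeps its oxygen and C7 stands between C3 and C4. The bond that the right-hand side has and the left-hand side lacks is C4-C7; C4-C3 and C7-N1 are gone. C3-C7 rises to a double bond, and N1-N9 rises to a triple bond. The group that is changed sits on C4 on each side. In the 1,3-dioxolan-2-yl member it is a five-membered ring with two oxygen atoms, joined to C4 through the ring carbon that lies between those oxygen atoms; in the ethoxycarbonyl member it is an ethyl ester, joined to C4 through its carbonyl carbon. On the left-hand side C4 is thus bonded to the group and to C3; on the right-hand side it is bonded to the group and to C7.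

For both members the reaction energy is taken between the separate, relaxed molecules of the two sides, right-hand side less left-hand side; lower means more negative or less positive, and a lower member is named only where the two differ by more than 1.0 kcal/mol; the structures of reactants and products were optimised once, in the gas phase, and both media use them; the reaction energies compared are electronic ones, from the single level B3LYP-D3(BJ)/def2-SVP. The reaction energies in the gas phase are -23.7 kcal/mol (the 1,3-dioxolan-2-yl member) and -21.1 kcal/mol (the ethoxycarbonyl member): a difference of 2.6 kcal/mol, and the 1,3-dioxolan-2-yl member lies lower. In a conductor-like polarizable continuum model of toluene the 1,3-dioxolan-2-yl member shows a reaction energy of -22.1 kcal/mol, the ethoxycarbonyl member one of -20.2 kcal/mol: the 1,3-dioxolan-2-yl member is lower in reaction energy by 1.9 kcal/mol. On paper, the ethoxycarbonyl member's reaction forwards and the 1,3-dioxolan-2-yl member's backwards add up to an exchange, whose energy is the ethoxycarbonyl member's reaction energy less the 1,3-dioxolan-2-yl member's. On going from the gas phase to the conductor-like model of toluene the reaction energy of the 1,3-dioxolan-2-yl member shifts by +1.6 kcal/mol, the one of the ethoxycarbonyl member by +0.9 kcal/mol; that takes the difference from +2.6 kcal/mol to +1.9 kcal/mol: a change of 0.7 kcal/mol. The count for this class covers 135 pairs built from 108 reactions: a pair's difference changes by a median of 0.3 kcal/mol, against 1.4 kcal/mol for a reaction energy alone, both as sizes; in eight pairs out of ten the change is 0.6 kcal/mol or less; a lower member can be named in the gas phase in 63 pairs: in the conductor-like model of toluene the same member is lower in 58, the other in none, and the call is too close in 5; this pair is part of that count. If the pair is a new one of this class, estimate the difference in the conductor-like model of toluene by the one in the gas phase; eight times out of ten the two lie within 0.6 kcal/mol; the lower member stays the lower in 58 of 63 pairs that can be ranked; single reaction energies are shifted at least twice as much, 1.4 kcal/mol against 0.3 kcal/mol in the median; agreement between the two settings is counted; the accuracy of the continuum model is a separate matter. Carried over unchanged, this pair's difference would be off by 0.7 kcal/mol, outside the 0.6 kcal/mol allowed; the 1,3-dioxolan-2-yl member stays the lower member, in the gas phase and in the conductor-like model of toluene.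

How often such an estimate holds was counted on some computed cases of the class; for further cases it may hold less often.

B3LYP-D3(BJ)/def2-SVP puts the gas-phase reaction energies too high: on the same geometries ωB97M-V/def2-TZVP gives -35.3 kcal/mol for the 1,3-dioxolan-2-yl member and -32.8 kcal/mol for the ethoxycarbonyl member.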